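Which bonds have to be made and broken in `C/C=C/[S:7]C.C[C:3](=[O:9])[O:4][OH:1]>>C/C=C/[S@:7](C)=[O:1].C[C:3]([OH:9])=[O:4]`, and what barrier does the calculation give for this step?

The step drawn here, read from left to right, is an oxidation of a sulfide or thiophene at sulfur by a peracid.

Two bonds have to be made, S7-O1 and H1-O9, and two have to be broken, O1-H1 and O1-O4. The sulfide `C/C=C/[S:7]C` brings S7, which carries two single bonds: one to a methyl group and one to a carbon of the propenyl chain. That chain holds a carbon-carbon double bond, drawn trans, with S7 at one end and a methyl group at the other, and none of its bonds stands among those that change. The peracid `C[C:3](=[O:9])[O:4][OH:1]` brings the other five named atoms. Its C3 carries a methyl group, a double bond to O9 and a single bond to O4; O4 is joined to O1, and O1 bears H1. O1 leaves O4 and goes over to S7, and H1 leaves O1 and passes to O9, the carbonyl oxygen of the same molecule. Beyond the two bonds made and the two broken, two bonds of the peracid change their order: O4-C3 rises to a double bond and C3-O9 drops to a single bond. What is new in the products is O1 on S7, drawn as a double bond, which makes S7, still holding its methyl group and propenyl chain, a stereocentre in `C/C=C/[S@:7](C)=[O:1]`; in the carboxylic acid `C[C:3](=[O:4])[OH:9]`, O9 bears the former H1 and O4 is the carbonyl oxygen.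

The geometries come from B3LYP-D3(BJ)/def2-SVP; the barriers, electronic energies in the gas phase, count from the separated molecules. This step's barrier is 11.0 kcal/mol at B3LYP/def2-SVP and 7.7 kcal/mol at B3LYP-D3(BJ)/def2-SVP: it moves by -3.3 kcal/mol. That move has a median of -3.8 kcal/mol in its class (68 steps computed alike) and runs from -5.6 kcal/mol to -3.2 kcal/mol in eight of ten: this step lies inside that span. For a next step of this class computed alike: add the class's median to the barrier at B3LYP/def2-SVP and allow for 1.8 kcal/mol: in eight of ten or more of these steps the sum lay that near the barrier at B3LYP-D3(BJ)/def2-SVP. This step's own sum, 7.2 kcal/mol, misses its barrier at B3LYP-D3(BJ)/def2-SVP by 0.5 kcal/mol: within the allowance; with nothing added the two barriers lie 3.3 kcal/mol apart; this step is itself among the 68 steps counted.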